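Two molecules, and I read what sits on their reacting carbons first: `O=c1o[cH:5][cH:2][cH:9][c:4]1Cl.CS[C:3]#[CH:6]>>CS[C:3]1=[CH:6][C@@H:5]2OC(=O)[C@@:4]1(Cl)[CH:9]=[CH:2]2`. On the six-membered ring, C4 carries the chlorine and stands next to the carbonyl carbon. C5 carries a hydrogen and stands next to the ring oxygen. C2 and C9 each carry a hydrogen and lie between C5 and C4. On the alkyne, C3 carries the methylthio group. C6 is the terminal carbon, with its hydrogen.

Now I fix what must change. Two bonds form: C4-C3 and C5-C6. In the product, the carbonyl carbon and the ring oxygen bridge C4 and C5. C9-C2 rises to a double bond. C4-C9 and C2-C5 each drop to a single bond. C3-C6 is drawn triple on the left and double on the right. As drawn, from left to right, this step is a Diels-Alder reaction of a 2-pyrone with an alkyne.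

Next I take the forecaster's reasoning, one step at a time. The forecaster reasoned that the lactone carbonyl would make C5 electrophilic. It reasoned that the sulfur lone pair would push electron density toward C6. C6 should then reach for C5, and that bond should run ahead. The forecaster expected C4-C3 to lag between its two substituted carbons. The forecaster concluded that one concerted transition state should carry the whole change, with no discrete intermediate. It argued that the ring could not stabilize a zwitterion well enough to allow a stepwise route. The forecaster pictured a central transition state. A sluggish alkyne should push the barrier up, and the polarity match should help.

That is the drawing and the expectation. Now the numbers. Barriers are counted from the complex of the two partners; unless something else is named they are given in electronic energy, in the gas phase, at B3LYP-D3(BJ)/def2-SVP. For the bonds, by bond order is meant the Wiberg bond order in the IAO basis.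

Where does the transition state lie? The transition state comes at 30% of the stretch of the path in which the bonds change. I look at C5-C6 and C4-C3 there. At 30% of the stretch of the path in which the bonds change the electronic energy at B3LYP-D3(BJ)/def2-SVP in the gas phase is 22.2 kcal/mol above the complex of the two partners, with C4-C3 at 2.74 Å (bond order 0.15), C5-C6 at 1.97 Å (0.48). On its position, the blind forecast that the transition state would be central does not hold: the two forming bonds have made 32% of their change in bond order at the transition state, on average: by that measure (under 40% early, over 60% late) it is early; where it lies on the way, in per cent of the stretch, is another measure.

How high is the climb? The calculation gives a 27.2 kcal/mol barrier in electronic energy above the complex of the two partners at ωB97M-V/def2-TZVP//B3LYP-D3(BJ)/def2-SVP in the gas phase. Beside it stands a 22.2 kcal/mol barrier in electronic energy above the complex of the two partners at B3LYP-D3(BJ)/def2-SVP in the gas phase. The blind forecast of 24.0 kcal/mol for the barrier in electronic energy above the complex of the two partners at B3LYP-D3(BJ)/def2-SVP in the gas phase came out 1.8 kcal/mol too high, which counts as a hit.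

Do C5-C6 and C4-C3 change together or one after the other? The blind forecast that C5-C6 would change before C4-C3 along the path holds: along the path C4-C3 lags behind C5-C6. I pin that down bond by bond. C5-C6 is half changed at 31% of the stretch of the path in which the bonds change, and C4-C3 is half changed at 66% of that stretch. Now the shape of the whole path: the blind forecast that the path would run in one stage holds: along the path the bonds change in one stage.

I turn to C4-C3 and C5-C6 once more. At 98% of the stretch of the path in which the bonds change the electronic energy at B3LYP-D3(BJ)/def2-SVP in the gas phase is 18.5 kcal/mol below the complex of the two partners, with C4-C3 at 1.70 Å (bond order 0.85), C5-C6 at 1.53 Å (0.98). The point at 98% of that stretch is not the path's end: its energy stands 8.6 kcal/mol above the minimum at the product end of the path. The computed step has a -27.1 kcal/mol reaction energy in electronic energy between the minima at the two ends of the path at B3LYP-D3(BJ)/def2-SVP in the gas phase.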